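Notes to self on this step, as drawn: `Cn1nccc1-c1cc(Cl)ccc1Oc1ccc(S(=O)(=O)Nc2nsc([S@@:3]([CH2:5][CH:1]=[CH2:7])=[O:4])n2)cc1C#N>>[CH2:5]=[CH:1][CH2:7][O:4][S:3]c1snc(NS(=O)(c2ccc(Oc3c(cc(Cl)cc3)-c3n(C)ncc3)c(C#N)c2)=O)n1`. The forecaster pictured one concerted shift in which O4 would attack C7 as C5-S3 would break. The drawing shows a [2,3]-sigmatropic shift of an allyl sulfoxide.

Reading the drawing: in the reactant, S3 carries O4, the ring and the allyl group through C5. In the product, O4 sits between S3 and C7, and C5 is the alkene end. C5-S3 breaks and C7-O4 forms. C1-C5 turns into a double bond, while C7-C1 and S3-O4 each drop to a single bond.

The forecaster reasoned that simple aryl allyl sulfoxides would set a baseline from their interconversion at moderate temperatures. It argued that the thiadiazole ring on sulfur should be strongly electron-withdrawing. The forecaster expected that ring to stabilise the sulfur at the transition state and to weaken the bond to the allyl carbon. It concluded that the barrier should sit slightly below the baseline. The forecaster assumed that the remote sulfonamide and aryl ether portion could be ignored. For the geometry, the forecaster reasoned that sulfur bonds would be long and soft. It guessed a long C5-S3 at the transition state for that reason. The forecaster pictured C7-O4 there as long but clearly engaged.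

Now the calculation. Behind energies and structures stands OrbMol v2, a neural network potential. For the energies, barriers start from the path's first minimum, as gas-phase electronic energy, unless noted. The step carries a 22.5 kcal/mol barrier. The blind guess of 19.0 kcal/mol for the barrier lay 3.5 kcal/mol too low. The calculation also has a reaction energy that comes to -2.6 kcal/mol between the two end minima. One initial conformer lies behind the barrier.

Next, the bonds at the saddle point. GFN2-xTB yielded the bond orders, of Wiberg's kind. The two drawn changes show a C7-O4 bond order of 0.31 at the transition state and a C5-S3 bond order of 0.36. The allyl carbons have a C1-C5 bond order of 1.48 and a C7-C1 bond order of 1.47. The sulfur-oxygen link has an S3-O4 bond order of 1.61.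

Then the lengths. Take the sulfur side: the optimised structures have C5-S3 at 1.83 Å at the reactant end and C5-S3 at 2.39 Å at the saddle. The guess of 2.40 Å for C5-S3 proved 0.01 Å too long. Over on the oxygen side, the computed structures have C7-O4 of length 1.46 Å at the end of the path and C7-O4 at 2.04 Å at the transition state. The forecast of 2.05 Å for C7-O4 came out 0.01 Å too long. The potential was built to copy ωB97M-V/def2-TZVPD. A fit to DFT on related steps lowered the energy of the saddle point by three tenths of a kcal/mol. The gas-phase reaction energy does not settle the direction: in solution an allylic sulfoxide is usually more stable than its sulfenate, though less so with an electron-poor ring on sulfur.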